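What can be read off the drawing before any number? The reaction, drawn for the cyclobutyl member, is `C[C:8]#[N+:7][CH2-:1].C[C:3]#[C:5]C1CCC1>>C[C:8]1=[N:7][CH2:1][C:5](C2CCC2)=[C:3]1C`. In `[CH2-:1][N+:7]#[C:8]C` the methylene carbon C1 stands on N7, and C8 carries a methyl group. In `C[C:3]#[C:5]C1CCC1` the triple bond joins C3, which carries a methyl group, to C5, which carries the cyclobutyl ring. The new bonds are C1-C5 and C8-C3. Two bonds form, and the product `C[C:8]1=[N:7][CH2:1][C:5](C2CCC2)=[C:3]1C` holds a five-membered ring. The other member differs in one group: `C[C:3]#[C:5]c1c(F)c(F)c(F)c(F)c1F` has a pentafluorophenyl ring on C5 in place of the cyclobutyl ring. The varied group stands directly on an atom that gains a bond.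

What should that swap do to the barrier? The forecaster reasoned that C1 would be rich in electron density, and that the reaction would depend on how well the alkyne could accept charge in the forming bond C1-C5. The forecaster pictured the cyclobutyl ring as an ordinary alkyl group that would leave the alkyne a poor partner. It reasoned that the pentafluorophenyl ring would make the triple bond electron poor through conjugation and through its five fluorines. The forecaster concluded that the pentafluorophenyl member would have the lower barrier, and it guessed a size for the gap.

The energies first: the setting, unless another is named: electronic energy, ωB97M-V/def2-TZVP//B3LYP-D3(BJ)/def2-SVP, the gas phase; a barrier is measured from the complex of the two partners. The blind forecast that the pentafluorophenyl member would have the lower barrier holds: the barrier in electronic energy above the complex of the two partners at ωB97M-V/def2-TZVP//B3LYP-D3(BJ)/def2-SVP in the gas phase for the pentafluorophenyl member, 11.0 kcal/mol, is lower than that for the cyclobutyl member, 15.0 kcal/mol. As for the size, the blind forecast of 3.0 kcal/mol for the gap by which the pentafluorophenyl member would lie below the other, both barriers taken in electronic energy above the complex of the two partners at ωB97M-V/def2-TZVP//B3LYP-D3(BJ)/def2-SVP in the gas phase, came out 1.0 kcal/mol too small, which counts as a hit. Set side by side, the barrier in electronic energy above the complex of the two partners at ωB97M-V/def2-TZVP//B3LYP-D3(BJ)/def2-SVP in the gas phase of the cyclobutyl member lies 4.0 kcal/mol above that of the pentafluorophenyl member.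

Does the order depend on the method used for the energies? The cyclobutyl member has a barrier for the cyclobutyl member of 13.8 kcal/mol in electronic energy above the complex of the two partners at B3LYP-D3(BJ)/def2-SVP in the gas phase. The pentafluorophenyl member has a barrier for the pentafluorophenyl member of 9.7 kcal/mol in electronic energy above the complex of the two partners at B3LYP-D3(BJ)/def2-SVP in the gas phase.

What has to be known next is how each transition state is built. The terms for that: charges are IAO charges and bond orders are Wiberg bond orders in the IAO basis, at B3LYP-D3(BJ)/def2-SVP. The transition state is early in both members. The group that was changed stands on C5. The next question is how C1-C5 stands beside the other new bond, C8-C3. At the transition state of the cyclobutyl member, C1-C5 and C8-C3 are about equally far along. How evenly do the two forming bonds change in each member? The synchronicity at the transition state of the cyclobutyl member, 0.99, is larger than that at the transition state of the pentafluorophenyl member, 0.82. What stays put between the members? The two members are about the same in the mean share of their change in bond order that the two forming bonds have made, the charge on C8, the charge on C1 and the charge on C5, all at the transition state. Where does the step end? The reaction energy in electronic energy between the minima at the two ends of the path at ωB97M-V/def2-TZVP//B3LYP-D3(BJ)/def2-SVP in the gas phase for the pentafluorophenyl member, -92.6 kcal/mol, is lower than that for the cyclobutyl member, -89.9 kcal/mol.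

Which reacting atom is left to examine? It is C3, the carbon across the triple bond from C5. The charge on C3 at the transition state of the pentafluorophenyl member, -0.01 e, is more positive than that at the transition state of the cyclobutyl member, -0.07 e. Does the charge on C3 go along with the barrier here?

In this pair the lower barrier in electronic energy above the complex of the two partners at ωB97M-V/def2-TZVP//B3LYP-D3(BJ)/def2-SVP in the gas phase goes with the less negative charge on C3 at the transition state.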